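Which bonds have to be made and broken in `FC(F)[C:7]#[N+:8][S-:9].C/[CH:4]=[N:3]/C>>C[C@@H:4]1[S:9][N:8]=[C:7](C(F)F)[N:3]1C`, and what stands at the reacting atoms?

The step drawn here, read from left to right, is a 1,3-dipolar cycloaddition of a nitrile sulfide to an imine.

C7-N3 and S9-C4 are the two bonds to make, and the drawing marks none as broken. C7-N8 drops to a double bond, and N3-C4 drops to a single bond. The nitrile sulfide `FC(F)[C:7]#[N+:8][S-:9]` is a neutral molecule drawn with a positive formal charge on N8 and a negative formal charge on S9. Its C7 carries a difluoromethyl group and is triply bonded to N8, whose other neighbour is S9. The imine `C/[CH:4]=[N:3]/C` has a methyl group and a hydrogen on C4, and a methyl group on N3. The product `C[C@@H:4]1[S:9][N:8]=[C:7](C(F)F)[N:3]1C` is drawn with no formal charges and holds a five-membered ring. Starting from S9, the ring runs through N8, C7, N3 and C4. In the product, C7 has the difluoromethyl group, N3 and N8 as its neighbours, and N3 has three single bonds, to C7, C4 and its methyl group. C4 is a stereocentre, drawn with one defined configuration, and bears S9, N3, its methyl group and its hydrogen.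

The energies are electronic, in the gas phase; reaction energies are differences between the separate, relaxed molecules of the two sides; the geometries come from B3LYP-D3(BJ)/def2-SVP and stay the same at both levels. For this step the calculation gives a reaction energy of -49.9 kcal/mol at B3LYP-D3(BJ)/def2-SVP and of -44.9 kcal/mol at B3LYP-D3(BJ)/def2-TZVP: a shift of +5.0 kcal/mol. For this class (69 counted steps), the median shift is +5.1 kcal/mol and eight of ten fall between +3.6 kcal/mol and +6.6 kcal/mol; among those counted, this step lies inside that span. On a further step of the class, the estimate of the reaction energy at B3LYP-D3(BJ)/def2-TZVP is the value at B3LYP-D3(BJ)/def2-SVP plus 5.1 kcal/mol, usually to within 1.5 kcal/mol, that span's farthest reach from its median; it is the shift's spread that the margin measures: how near either level comes to the true value is another matter. This step by the rule: -49.9 kcal/mol plus 5.1 kcal/mol comes to -44.8 kcal/mol; the calculation at B3LYP-D3(BJ)/def2-TZVP has -44.9 kcal/mol; the difference, 0.1 kcal/mol, is inside the margin.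

How often such an estimate holds was counted on some computed cases of the class; for further cases it may hold less often.

This step's reaction energy is better taken from ωB97M-V/def2-TZVP, which on the same geometries gives -55.5 kcal/mol.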